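In the azomethine imine `CC(=O)[N-:3][N+:5](C)=[CH2:4]`, an acetyl group sits on N3, which carries the formal negative charge and is bonded to N5. N5 carries the formal positive charge and a methyl group, and it is double-bonded to the methylene carbon C4. In the alkene `CO[CH:9]=[CH2:2]`, a methoxy group sits on C9, and C2 is the methylene end of the double bond. The reaction as drawn is `CC(=O)[N-:3][N+:5](C)=[CH2:4].CO[CH:9]=[CH2:2]>>CO[C@H:9]1[N:3](C(C)=O)[N:5](C)[CH2:4][CH2:2]1`. The step drawn here, read from left to right, is a 1,3-dipolar cycloaddition of an azomethine imine to an alkene. Two bonds form: C4-C2 joins the two methylene carbons, and N3-C9 joins the nitrogen bearing the acetyl group to the carbon bearing the methoxy group. C4-N5 drops to a single bond, and C2-C9 drops to a single bond. The transition state is endo, with the methoxy group as the reference group. The product `CO[C@H:9]1[N:3](C(C)=O)[N:5](C)[CH2:4][CH2:2]1` is a five-membered ring of C9, N3, N5, C4 and C2 and carries no formal charges. C9 is a stereocentre in this product, drawn with a defined configuration. Every barrier is taken from the separated molecules; the geometries are those optimised in the gas phase, and a solvent model enters by single-point energies on them; barriers are told in electronic energy, at B3LYP-D3(BJ)/def2-SVP. In the gas phase this step's barrier is 5.2 kcal/mol; in a conductor-like polarizable continuum model of acetonitrile it is 6.2 kcal/mol, and the shift is +1.0 kcal/mol. Across the 221 steps counted in this class, the same change of medium shifts the barrier by +3.0 kcal/mol in the median, and by +1.4 kcal/mol to +5.1 kcal/mol in eight of ten; this step is one of the counted; it lies below that span. If a further step of this class is in question, add 3.0 kcal/mol to its barrier in the gas phase to estimate the one in the conductor-like model of acetonitrile; that estimate has a margin of 2.1 kcal/mol, the farthest that the span runs from its median; the margin tells how well the one medium's barrier can stand in for the other's, nothing on the continuum model's accuracy; at 2.1 kcal/mol the margin is over half of the median's 3.0 kcal/mol: the rule says which way the barrier shifts rather than how far. This step's barrier by the rule is 5.2 kcal/mol plus 3.0 kcal/mol, which is 8.2 kcal/mol; the calculation in the conductor-like model of acetonitrile gives 6.2 kcal/mol; the two lie 2.0 kcal/mol apart, inside the margin; had nothing been added, only 1.0 kcal/mol would lie between the two: this step is served better without the rule; a step past the span's end nearer the median may still be inside the margin, which goes by the longer side.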